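Both members are five-membered lactams, `C[N:1]1[C:6](=O)C[CH:7]=[C:5]1N` and `C[N:1]1[C:6](=O)C[C:7](O)=[C:5]1N`. In each, the ring nitrogen N1 carries a methyl group and is bonded to the carbonyl carbon C6 on one side and to C5 on the other. C5 bears an amino group and is drawn with a double bond to C7, and a methylene group links C7 back to C6. The step is a ring contraction, written for the hydrogen member as `C[N:1]1[C:6](=O)C[CH:7]=[C:5]1N>>C/[N:1]=[C:5](\N)[CH:7]1C[C:6]1=O`. The bond C6-C7 forms, which closes a three-membered ring that holds the carbonyl carbon. The bond N1-C6 breaks, which opens the lactam. N1-C5 rises to a double bond, and C5-C7 drops to a single bond. The four reacting atoms N1, C5, C7 and C6 make up a ring of four atoms at the transition state.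

The one change sits on C7, which carries a hydrogen in one member and a hydroxy group in the other. C7 is itself an atom that takes up a new bond, the one to C6.

The forecaster pictured C7 as the atom that attacks C6, pushed by the amino group on C5. The forecaster reasoned that a lone pair of the hydroxy group would delocalize into the double bond of the reactant and compete there with the amino group. That sharing should stabilize the hydroxy reactant and should weaken the push at C7. The forecaster argued that this conjugation would be lost once C7 turns into a saturated carbon of the small ring. On balance the hydroxy member was expected to pay extra on the way up.

For the energies, barriers are counted from the minimum at the reactant end of the path; unless something else is named they are given in electronic energy, in the gas phase, at ωB97M-V/def2-TZVP//B3LYP-D3(BJ)/def2-SVP. On the two barriers, the blind forecast that the hydrogen member would have the lower barrier does not hold: the barrier in electronic energy above the minimum at the reactant end of the path at ωB97M-V/def2-TZVP//B3LYP-D3(BJ)/def2-SVP in the gas phase for the hydrogen member, 66.2 kcal/mol, and that for the hydroxy member, 66.3 kcal/mol, are about the same. Set side by side, the barrier in electronic energy above the minimum at the reactant end of the path at ωB97M-V/def2-TZVP//B3LYP-D3(BJ)/def2-SVP in the gas phase of the hydroxy member and that of the hydrogen member lie 0.1 kcal/mol apart, which counts as about the same.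

The next question is what the transition states look like, beginning with the bond at the substituted carbon, C6-C7, and then N1-C6. As a convention, the bond orders are of Wiberg's kind, in the IAO basis, at B3LYP-D3(BJ)/def2-SVP. The calculation finds that the two members are about the same in the C6-C7 distance, the N1-C6 distance, the share of its change in bond order that C6-C7 has made and the share of its change in bond order that N1-C6 has made, all at the transition state. As for the position along the path, the transition state is late in both members. What remains is where the step ends, and there the calculation gives that the reaction energy in electronic energy between the minima at the two ends of the path at ωB97M-V/def2-TZVP//B3LYP-D3(BJ)/def2-SVP in the gas phase for the hydrogen member, 44.4 kcal/mol, is higher than that for the hydroxy member, 43.2 kcal/mol. With the energies taken at the level of the geometries themselves, the calculation gives a barrier of 65.7 kcal/mol in electronic energy above the minimum at the reactant end of the path at B3LYP-D3(BJ)/def2-SVP in the gas phase for the hydrogen member. Its counterpart is a barrier of 65.4 kcal/mol in electronic energy above the minimum at the reactant end of the path at B3LYP-D3(BJ)/def2-SVP in the gas phase for the hydroxy member.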